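`C[O:9][C:3](=[O:4])/[C:7](C)=N\O>>[O+:4]#[C-:3].C[O:9]/[C:7](C)=N\O` Of the two bonds that hold the ester carbonyl carbon, the one to the methoxy oxygen and the one to the oxime carbon, and the new bond between that oxygen and the oxime carbon, which has come furthest at the transition state? The starting molecule is a methyl ester whose carbonyl group sits on the carbon of a methyl-substituted oxime. Carbon monoxide leaves, and the methoxy group ends on the oxime carbon: C7-O9 forms, while C3-C7 and C3-O9 break. In the calculation, where the path ends, the product molecules lie side by side in one complex. In the order reactant end of the path, transition state, product end, the bonds that change have these Wiberg orders (IAO basis, at B3LYP-D3(BJ)/def2-SVP): C7-O9 0.03, 0.50, 1.06; C3-C7 0.92, 0.80, 0.00; C3-O9 1.10, 0.43, 0.01; C3-O4 1.80, 2.17, 2.51. C3-O9 is the link between the carbonyl carbon and the methoxy oxygen, C3-C7 the link from the same carbonyl carbon to the oxime carbon; of the bonds that form or break, C3-O9, which breaks, has come furthest at the transition state, 62% of its change in bond order, and C3-C7, which breaks, least, 13%. A synchronicity of 1 would mean that the bonds that form or break (C7-O9, C3-C7 and C3-O9) have all gone through the same share of their change in bond order at the transition state; it is 0.66, and the bonds that only change their order are not counted in it. The transition state has a single imaginary frequency of 614i cm-1; of the stretching of the three forming and breaking bonds in that mode C7-O9 makes up the largest share, 50%. Again reactant end, transition state, product end of the path: the labelled atoms' IAO charges, at B3LYP-D3(BJ)/def2-SVP, in e: O4 -0.41, -0.21, -0.18; C3 0.50, 0.38, 0.17; C7 0.08, 0.25, 0.33; O9 -0.31, -0.41, -0.34. O4 is the carbonyl oxygen of the ester group, the atom that departs within carbon monoxide; among the labelled atoms O4 has become more positive by 0.20 e on the way to the transition state, more than any other. O4 is bonded to C3 and sits next to the C3-O9 bond. By the transition state the larger part of the shift in charge on the labelled atoms has taken place. For the extrusion of the carbonyl group from between O9 and C7 the calculation finds a 74.1 kcal/mol barrier in electronic energy above the minimum at the reactant end of the path at ωB97M-V/def2-TZVP//B3LYP-D3(BJ)/def2-SVP in the gas phase.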